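Let us begin with what the forecaster can see: the structures, the bonds that change, the level and the medium. What it cannot see is any number from the calculation. So we put on the board what it has in front of it, the step as drawn: `[CH:11]([C@@H]1N(C([C@@H]2N(C(=O)OCc3ccccc3)CSC2)=O)CSC1)=[O:9].[OH:2][C:5]([C@@H]1CCC[N:4]1[C:7]1=[CH:8]COCC1)=O>>C1CC[C@@H]([C:5]([O-:2])=O)/[N+:4]1=[C:7]1/[C@H:8]([C@@H:11]([OH:9])[C@@H]2N(CSC2)C([C@@H]2N(C(OCc3ccccc3)=O)CSC2)=O)COCC1`.

In kind, the step is an addition of a proline enamine to an aldehyde.

Let us read the two partners. The substrate has two five-membered rings, each holding one sulfur and one nitrogen, and they are joined through an amide group. A benzyloxycarbonyl group caps the outer nitrogen. Its aldehyde group is C11 double-bonded to O9. The pyranone proline enamine joins a six-membered ring holding one oxygen to a five-membered proline ring. In its enamine unit N4 is bonded to C7, and C7 is double-bonded to C8. Its acid group is C5 bearing O2, with H2 on O2.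

Across the arrow, C11-C8 forms, O9-H2 forms and H2-O2 breaks. C7-C8 becomes single, N4-C7 turns into a double bond and O9-C11 turns into a single bond. The product is drawn with a positive charge on N4 and a negative charge on O2.

Now we follow the forecaster's thinking. The forecaster pictured one concerted but asynchronous transition state, a cyclic arrangement holding the acid, the aldehyde and the enamine together. It reasoned that the aldehyde should be fairly electrophilic, with an amide nitrogen on its alpha carbon. It thought the ring oxygen of the enamine should dampen the nucleophilicity of C8 a little. The forecaster argued that charge separation would be costly in the gas phase. It reasoned that the proton transfer should neutralise the alkoxide as it forms, and that the carboxylate should stay close to the iminium carbon and nitrogen. The forecaster concluded that these effects would keep the cost of the climb in check.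

For the proton, the forecaster expected substantial negative charge on O9 at the saddle. It reasoned that H2-O2 should be clearly stretched beyond a normal hydroxyl length. The forecaster thought H2 should sit nearer O2 than O9, because the alkoxide would develop fully only as the carbon-carbon bond neared completion.

Now we turn to the calculation. Values are gas-phase electronic energy, counted from the complex of both partners. A neural network potential named OrbMol v2 supplied coordinates and energies.

How high is the climb? The computation shows a barrier of 7.3 kcal/mol. The blind forecast of 12.0 kcal/mol for the barrier proved 4.7 kcal/mol too high. Across the step as a whole we have a -9.1 kcal/mol reaction energy, between the two end minima. The start is one located arrangement of the partners, in one conformer, which need not be the lowest.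

Next we look at the bonds themselves. The Wiberg bond orders stem from GFN2-xTB.

Take the new carbon-carbon bond. The saddle point shows C11-C8 at 2.06 Å in the transition structure, beside a C11-C8 bond order of 0.39. The product has C11-C8 at 1.56 Å at the product end.

Around that bond, the enamine unit shows a C7-C8 bond order of 1.36 at the transition state and an N4-C7 bond order of 1.36. The aldehyde group shows an O9-C11 bond order of 1.48, and the acid group shows an O2-C5 bond order of 1.22.

Now the proton, and the oxygen that receives it. The saddle point has an O9-H2 bond order of 0.14 and an O9-H2 distance of 1.52 Å at the saddle. The forecast of 1.36 Å for O9-H2 ended up 0.16 Å too short. The product has an O9-H2 separation of 1.00 Å at the product end of the path.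

That leaves the oxygen that gives the proton up. The reactant has H2-O2 of length 0.98 Å at the reactant end of the path. At the saddle point we see an H2-O2 bond order of 0.70 at the saddle point and an H2-O2 distance of 1.02 Å at the saddle point. The guess of 1.12 Å for H2-O2 came out 0.10 Å too long. The potential was fitted to ωB97M-V/def2-TZVPD. The energy of the saddle point was lowered by three tenths of a kcal/mol, to match DFT on like steps. Zero-point energy is not part of the electronic energies, and a hydrogen moves in this step.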